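`C=[C:4](C)[CH2:9][NH:6][CH:8]=O`

With C4-C8 to be made and C9-C4 and N6-C8 to be broken in `C=[C:4](C)[CH2:9][NH:6][CH:8]=O>>[NH:6]=[CH2:9].C=[C:4](C)[CH:8]=O`, what is the barrier of this step in two kinds of calculation, and where does it stand among its like? The steps classed with this one are steps that start from one molecule, taken from two public data sets and computed anew; they share one pattern of bonds with it: a carbon-carbon bond forms, a carbon-carbon bond breaks, a carbon-nitrogen bond breaks and a carbon-nitrogen single bond becomes a double bond. For the class it counts which bonds change and which of them share an atom, nothing else in the molecule; no member has more than 10 non-hydrogen atoms. The reactant is a formamide. C8 is its formyl carbon, bearing one hydrogen and a double bond to oxygen, and a single bond joins it to N6. N6 bears one hydrogen and a single bond to C9. C9 is a methylene carbon joined to C4. C4 is an alkene carbon that bears a methyl group and a double bond to a terminal methylene group. At the saddle point the reacting atoms C4, C9, N6 and C8 form a ring of four atoms. The step splits the reactant into two molecules. C9-N6 rises to a double bond, which gives methanimine, with C9 as its methylene end and N6 bearing one hydrogen. The new bond C4-C8 gives methacrolein, an aldehyde in which the formyl group stands on C4 where C9 stood. Gas phase, electronic energies, barriers from the minimum at the reactant end of the path; the geometries come from B3LYP-D3(BJ)/def2-SVP. Between B3LYP/def2-SVP and B3LYP-D3(BJ)/def2-SVP this step's barrier moves by -1.1 kcal/mol: from 97.4 kcal/mol to 96.3 kcal/mol. In its class, 162 steps computed alike, the same change comes to -0.6 kcal/mol in the median and to between -1.7 kcal/mol and +0.2 kcal/mol in eight of ten: this step lies inside that span. The class's median move, -0.6 kcal/mol, is smaller than the allowance, so it is the allowance that counts; for a next step of this class computed alike, add the class's median to its barrier at B3LYP/def2-SVP and allow 1.1 kcal/mol either way for the barrier at B3LYP-D3(BJ)/def2-SVP: in the class itself that held for eight of ten or more of the steps. This step's own barriers, 97.4 kcal/mol at B3LYP/def2-SVP and 96.3 kcal/mol at B3LYP-D3(BJ)/def2-SVP, differ by 1.1 kcal/mol; the class's median added gives a sum of 96.8 kcal/mol, 0.5 kcal/mol away: within the allowance. This step is one of the 162 steps counted.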